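A: The forecaster could see the structures, the bonds that change, the level and the medium. It could see no number of the calculation. The step as drawn is `N1C[C@@]2(C[N:9]3CCC2CC3)N=C1c1ccccc1O.[CH3:7][Cl:3]>>Oc1ccccc1C1=N[C@@]2(CN1)C[N@+:9]1([CH3:7])CC[C@H]2CC1.[Cl-:3]`.

B: What does the drawing offer on each side?

A: On the left, N9 is a tertiary nitrogen in a bicyclic cage, bonded to three carbons. That cage shares one carbon with a five-membered ring holding two nitrogens, and this ring bears a hydroxyl-substituted benzene ring. The partner is a methyl group, C7, bonded to Cl3. On the right, N9 bears four carbons and a formal positive charge, and Cl3 is a chloride ion. N9-C7 forms and C7-Cl3 breaks.

B: What class of step is that?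

A: As drawn, the step is an SN2 attack on an alkyl halide by a tertiary amine.

B: What did the forecaster make of the height?

A: The forecaster reasoned that two neutral molecules become an ion pair, with nothing around them to stabilise the charges. The forecaster thought that the tied-back arms of the cage expose the lone pair and help the nucleophile.

B: Is that the whole of its estimate?

A: The forecaster assumed that combining two species would add a further free-energy cost to the electronic barrier.

B: And the geometry?

A: The forecaster pictured a late transition state with a largely detached chloride. It expected C7-Cl3 to be stretched clearly beyond its normal length. It also expected N9-C7 to be fairly advanced.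

B: What stands behind the numbers?

A: The energies and geometries were taken from OrbMol v2, a neural network potential. Numbers mean gas-phase free energy (low modes after Grimme, 1 atm and 298 K), counted from the separate molecules, except where stated.

B: How high is the climb?

A: The calculation returns a 36.9 kcal/mol barrier. The blind forecast of 32.0 kcal/mol for the barrier was 4.9 kcal/mol too low. The path began from a single starting conformer.

B: What is the geometry around C7 at the saddle point?

A: The computed structure has an angle N9-C7-Cl3 of 179° in the transition structure.

B: What of the two bonds there?

A: The charges and the Wiberg bond orders were taken from GFN2-xTB. The saddle point shows a bond order of 0.41 for N9-C7 at the transition state and a bond order of 0.51 for C7-Cl3.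

B: Now the lengths. Begin with the bond that breaks.

A: The computed structures give C7-Cl3 at 1.79 Å at the reactant end of the path, and then C7-Cl3 at 2.31 Å at the saddle point. The guess of 2.42 Å for C7-Cl3 proved 0.11 Å too long.

B: And the bond that forms?

A: The optimised geometry gives N9-C7 of length 1.48 Å at the path's end. Beside it stands N9-C7 at 1.93 Å at the saddle. The forecast of 1.95 Å for N9-C7 proved 0.02 Å too long. The potential approximates ωB97M-V/def2-TZVPD.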